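`CCO[C:7]1=[C:1](C)[C@H:3]2CC[C@@H:6]1[C:9]2=[O:2]>>CCO[C:7]1=[CH:6]CC[CH:3]=[C:1]1C.[C-:9]#[O+:2]`

`CC(=O)[C:7]1=[C:1](C)[C@@H:3]2CC[C@H:6]1[C:9]2=[O:2]>>CC(=O)[C:7]1=[CH:6]CC[CH:3]=[C:1]1C.[C-:9]#[O+:2]`

The two reactions drawn here belong to one class: read from left to right, each is a cheletropic loss of carbon monoxide from a cyclic ketone to a diene.

One group separates the two structures: the ethoxy member has an ethoxy group on C7, joined through its oxygen, and the acetyl member has an acetyl group there, joined through its carbonyl carbon. The rest of the skeleton is the same. Each starting molecule is a bridged bicyclic ketone: a six-membered ring spanned by a one-carbon carbonyl bridge, with one ring double bond and two methylene groups. The bridge carbon is C9, with O2 on it, and it is held by the bridgeheads C3 and C6. The ring double bond runs C7-C1, and C1 carries a methyl group. In both reactions two bonds break, C3-C9 and C6-C9, and the bridge leaves. In the ring, C3-C1 rises to a double bond, C7-C6 rises to a double bond, and C1-C7 drops to a single bond; in the leaving bridge, C9-O2 rises to a triple bond. C7 keeps its group throughout: it is bonded to C6, one of the two atoms that loses a bond, and it stands two bonds from C9. The products are a methyl-substituted ring diene, carrying the ethoxy or acetyl group on C7, and carbon monoxide, made of C9 and O2.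

At 1.0 kcal/mol or less a gap counts as too close to call; for either member a barrier is the height above the reactant at its lowest located minimum; electronic energy and the gas phase hold for every barrier here; the energies at both levels rest on the geometries optimised at B3LYP-D3(BJ)/def2-SVP.

At B3LYP/def2-SVP one finds a barrier of 35.0 kcal/mol for the ethoxy member and of 36.6 kcal/mol for the acetyl member; the gap is 1.6 kcal/mol, and the lower barrier is the ethoxy member's.

The ethoxy member comes to a barrier of 34.1 kcal/mol at B3LYP-D3(BJ)/def2-SVP, the acetyl member to one of 35.8 kcal/mol; the ethoxy member's is the lower by 1.7 kcal/mol.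

Set against B3LYP/def2-SVP, B3LYP-D3(BJ)/def2-SVP moves the ethoxy member's barrier by -0.9 kcal/mol and the acetyl member's by -0.8 kcal/mol: the gap (the acetyl member's barrier less the ethoxy member's) goes from +1.6 kcal/mol to +1.7 kcal/mol and so moves by 0.1 kcal/mol.

For the 320 pairs counted in this class, which 264 reactions make up, a gap moves by 0.3 kcal/mol in the median where a barrier moves by 1.0 kcal/mol (sizes alone), and by 0.6 kcal/mol or less in eight pairs of ten; 129 of the pairs have a gap that is called at B3LYP/def2-SVP: at B3LYP-D3(BJ)/def2-SVP the order is kept in 110 of these, turned round in none and too close to call in 19; this pair is among those counted.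

Should a further pair of this class come up, carry the gap over from B3LYP/def2-SVP to B3LYP-D3(BJ)/def2-SVP unchanged and allow 0.6 kcal/mol, which covers eight cases of ten; a single barrier is another matter: its median move, 1.0 kcal/mol, is at least twice the gap's, 0.3 kcal/mol; none of these numbers says how accurate either level is.

This pair's gap moves by 0.1 kcal/mol, within the 0.6 kcal/mol that eight of ten keep; the pair's order holds: the ethoxy member has the lower barrier at B3LYP/def2-SVP and at B3LYP-D3(BJ)/def2-SVP.

How often such an estimate holds was counted on some computed cases of the class; for further cases it may hold less often.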